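Which bonds have to be made and broken in `O=[N+]([O-])c1cccc(/[CH:5]=[CH:3]/[CH2:1][SiH3:2])c1>>O=[N+]([O-])c1cccc([C@H:5]([CH:3]=[CH2:1])[SiH3:2])c1`?

As drawn, from left to right, this step is a 1,3-silyl shift of an allylsilane.

Si2-C5 forms and Si2-C1 breaks: that is one bond made and one bond broken. Two further bonds change their order in the same step: C1-C3 rises to a double bond and C3-C5 drops to a single bond.

Now look at what these atoms carry on the left. The reactant is a benzene ring with two substituents, a nitro group and a three-carbon chain, and these stand meta to each other. The chain is attached to the ring through C5. C5 bears one hydrogen and is double-bonded to C3, which also bears one hydrogen. This double bond is drawn trans, with the ring on C5 and C1 on C3 on opposite sides. C1 is a methylene carbon, and it holds the silyl group: Si2 with three hydrogens on it and C1 as its one carbon neighbour. The reactant has no stereocentre. The nitro group is attached to no reacting atom, and none of its atoms appears among the bonds that change. No ring forms or opens.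

On the right, C5 is a stereocentre, drawn with one definite configuration, and it bears the benzene ring, Si2, C3 and its hydrogen. C1 is now the terminal methylene carbon of a vinyl group.

The geometries come from B3LYP-D3(BJ)/def2-SVP; the barriers, electronic energies in the gas phase, count from the reactant at its lowest located minimum. The barrier of this step: 47.4 kcal/mol at B3LYP-D3(BJ)/def2-SVP; 46.1 kcal/mol at B3LYP-D3(BJ)/def2-TZVP; the move, -1.3 kcal/mol. Eight of ten of the 138 steps of its class computed alike show a move between -1.6 kcal/mol and -0.9 kcal/mol, with a median of -1.3 kcal/mol: this step lies inside that span. What to allow for on a next step of this class computed alike: 0.4 kcal/mol around the barrier at B3LYP-D3(BJ)/def2-SVP with the class's median added, as in eight of ten or more of these steps. On this step itself 47.4 kcal/mol with the median added gives 46.1 kcal/mol, 0.0 kcal/mol from the 46.1 kcal/mol at B3LYP-D3(BJ)/def2-TZVP: within that allowance; without the median added the miss is 1.3 kcal/mol; this step is itself among the 138 steps counted.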